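Start with what sits on the reacting atoms in the drawing: `C[C@H:8]1[CH:7]=[C:1](c2ccncc2)[O:4]1>>C/[CH:8]=[CH:7]/[C:1](c1ccncc1)=[O:4]`. The step drawn here, read from left to right, is a four-electron ring opening of a 2H-oxete. The starting material is built on a four-membered ring of O4, C1, C7 and C8, with one oxygen and three carbons. C1 carries a pyridine ring, joined through the ring carbon opposite the nitrogen, and C1 is double-bonded to C7, which bears one hydrogen. C8 is the saturated ring carbon: it holds a methyl group and one hydrogen, and it is a stereocentre as drawn. O4 is bonded to C1 and C8. The bond that breaks is O4-C8, and the ring opens there. O4-C1 rises to a double bond, giving a ketone at C1 with the pyridine ring on one side and C7 on the other. C1-C7 drops to a single bond. C7-C8 rises to a double bond, drawn trans, with the methyl group on C8. The product is an open-chain enone, and C8 is a stereocentre in it no longer. A barrier is counted from the reactant at its lowest located minimum; the geometries are those optimised in the gas phase, and a solvent model enters by single-point energies on them; all barriers rest on electronic energies from B3LYP-D3(BJ)/def2-SVP. In the gas phase this step's barrier is 23.2 kcal/mol; in a conductor-like polarizable continuum model of acetonitrile it is 21.6 kcal/mol; the shift with the change of medium is -1.6 kcal/mol. With 318 steps of this class counted, the shift of the barrier has -1.7 kcal/mol as its median and -2.4 kcal/mol to -0.8 kcal/mol as the span of eight in ten; this step belongs to those counted and lies within that span. For a further step that belongs to this class, its barrier in the gas phase less 1.7 kcal/mol stands for the one in the conductor-like model of acetonitrile, plus or minus 0.9 kcal/mol, the farthest that the span runs from its median; the margin speaks of the shift alone and leaves open whether the continuum model is right; with 0.9 kcal/mol of margin on 1.7 kcal/mol, eight cases of ten share the sign of the shift, while its size runs from -2.4 kcal/mol to -0.8 kcal/mol. For the step at hand, 23.2 kcal/mol less 1.7 kcal/mol gives 21.5 kcal/mol; the barrier computed in the conductor-like model of acetonitrile is 21.6 kcal/mol, a distance of 0.1 kcal/mol, inside the margin; with nothing taken off the gap would be 1.6 kcal/mol.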